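Seeing only the structures, the forecaster thought that one molecule would hand a hydrogen across while its own carbon attached to the cumulated carbon of the other. Partner A is `C=[CH2:9]`, which bears H9 and C9, and partner B is `[H]/[N:2]=[CH:8]/[C:4](C)=[C:1]=[NH:10]`, which bears C1, N2, C4, C8 and N10. As drawn, C1-C9 forms, N2-H9 forms and C9-H9 breaks, while N2-C8 drops to a single bond, C4-C8 rises to a double bond and C1-C4 drops to a single bond. The product carries a vinyl group on C1, a methyl group still on C4 and an amino group on C8, with N10 as an imine nitrogen on C1.

The forecaster pictured a six-membered cyclic arrangement running through C9, H9, N2, C8, C4 and C1. The forecaster judged partner A a poor donor, with vinylic hydrogens that would be bound tightly and not activated by any adjacent unsaturation. It also judged that the pi bond of partner A would be not especially nucleophilic. It reasoned that moving such a hydrogen in a cyclic fashion would demand a great deal of bond reorganization before new bonding could compensate, and that this cost would set the height of the barrier. The forecaster reasoned that H9 would have to be largely pried loose from C9 before N2 could bind it. It pictured the transfer as roughly symmetric, with the two bonds to H9 stretched to a like extent. It concluded that the transition state would be central.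

The calculation takes up these questions in turn. For the energies that follow, unless something else is named, an energy here is an electronic energy at M06-2X/def2-TZVP on geometries from B3LYP-D3(BJ)/def2-SVP in the gas phase, and a barrier is counted from the separated molecules. The frontier orbitals of the separated molecules come first. Partner A has the HOMO of partner A at -7.5 eV at B3LYP-D3(BJ)/def2-SVP and the LUMO of partner A at 0.1 eV at B3LYP-D3(BJ)/def2-SVP. Partner B has the HOMO of partner B at -6.0 eV at B3LYP-D3(BJ)/def2-SVP and the LUMO of partner B at -0.8 eV at B3LYP-D3(BJ)/def2-SVP. Across the two molecules, the gap from the HOMO of partner B to the LUMO of partner A at B3LYP-D3(BJ)/def2-SVP, 6.2 eV, is smaller than the gap from the HOMO of partner A to the LUMO of partner B at B3LYP-D3(BJ)/def2-SVP, 6.7 eV.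

The next question is how high the saddle point stands. A first figure is a barrier in electronic energy above the separated molecules at B3LYP-D3(BJ)/def2-SVP in the gas phase that comes to 32.0 kcal/mol. The second figure is a barrier in electronic energy above the separated molecules at M06-2X/def2-TZVP//B3LYP-D3(BJ)/def2-SVP in the gas phase that comes to 41.0 kcal/mol. The blind forecast of 38.0 kcal/mol for the barrier in electronic energy above the separated molecules at M06-2X/def2-TZVP//B3LYP-D3(BJ)/def2-SVP in the gas phase came out 3.0 kcal/mol too low.

Where that climb goes can be asked of each molecule separately. The electronic distortion energy of partner A at B3LYP-D3(BJ)/def2-SVP in the gas phase, 12.4 kcal/mol, is smaller than that of partner B, 31.5 kcal/mol. Against this distortion stands an electronic interaction energy of -11.8 kcal/mol between the two distorted partners at the transition state at B3LYP-D3(BJ)/def2-SVP in the gas phase.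

Now the geometry of the saddle point, beginning with the new carbon-carbon bond and then the atom in transit. For the new carbon-carbon bond, the optimised structure has C1-C9 measuring 1.91 Å at the transition state, and the path ends with C1-C9 measuring 1.49 Å at the product end of the path. The amino group of the product shows N2-H9 measuring 1.01 Å. The saddle point itself has N2-H9 measuring 1.59 Å at the transition state. The forecast of 1.32 Å for N2-H9 came out 0.27 Å too short. On the side of the bond being given up stand C9-H9 measuring 1.09 Å at the reactant end of the path and C9-H9 measuring 1.19 Å at the transition state. The forecast of 1.38 Å for C9-H9 came out 0.19 Å too long.

How far each bond has travelled needs one common measure, and here by bond order is meant the Wiberg bond order in the IAO basis, by charge the IAO charge, at B3LYP-D3(BJ)/def2-SVP. At the saddle point, the three bonds that form or break carry a bond order of 0.48 for C1-C9 at the transition state, a bond order of 0.23 for N2-H9 and a bond order of 0.66 for C9-H9. The bonds that only change their order carry a bond order of 1.63 for N2-C8 and a bond order of 1.29 for C4-C8. Beside them stand a bond order of 1.34 for C1-C4 and a bond order of 1.93 for C1-N10. The hydrogen in transit carries 0.15 e on H9 at the reactant end of the path and then 0.20 e on H9 at the transition state. The nitrogen receiving it carries -0.45 e on N2 at the reactant end of the path and then -0.47 e on N2 at the transition state.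

Along the path the bonds change in one stage, and along the path C9-H9 and N2-H9 change together. Expressed as progress, C1-C9 stands at 46% of its change in bond order at the transition state. N2-H9 stands at 24% of its change in bond order, and C9-H9 stands at 30% of its change in bond order. The three forming and breaking bonds have made 33% of their change in bond order on average. On the position of the saddle point along the path, the blind forecast that the transition state would be central does not hold: the saddle point is early.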